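Notes to self on what "the barrier" means for this cycloaddition, `Cl[C:1]#[N+:9][O-:2].O=[N+]([O-])/[CH:8]=[CH:3]/C1CC1>>O=[N+]([O-])[C@@H:8]1[C:1](Cl)=[N:9][O:2][C@H:3]1C1CC1`.

Start with the groups. In `Cl[C:1]#[N+:9][O-:2]` the chlorine sits on C1, C1 is triply bonded to N9, and N9 carries the formal positive charge next to the negatively charged O2. In `O=[N+]([O-])/[CH:8]=[CH:3]/C1CC1` the nitro group sits on C8 and the cyclopropyl ring on C3, across the double bond between them. The product `O=[N+]([O-])[C@@H:8]1[C:1](Cl)=[N:9][O:2][C@H:3]1C1CC1` keeps every one of these groups on its atom.

Reading reactants against product: C1-C8 forms and O2-C3 forms, two new bonds in the same step. C1-N9 drops to a double bond, and C8-C3 drops to a single bond. At the transition state the reacting atoms form a ring of five: C1, N9, O2, C3, C8. In the product the nitro-bearing carbon is the neighbour of the chlorine-bearing carbon, and the cyclopropyl-bearing carbon is attached to oxygen.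

Open questions for later me. How high is the saddle point? And which settings belong to that value when I quote it?

Convention for everything below: the level is ωB97M-V/def2-TZVP//B3LYP-D3(BJ)/def2-SVP in the gas phase and the energies are given in electronic energy, unless something else is named; a barrier is counted from the separated molecules. Under that convention the calculation gives a barrier in electronic energy above the separated molecules at ωB97M-V/def2-TZVP//B3LYP-D3(BJ)/def2-SVP in the gas phase that comes to 8.7 kcal/mol.

Now the same geometries at other levels. Side by side, with the saddle point and the minima on both sides kept as optimised at B3LYP-D3(BJ)/def2-SVP, the barrier in electronic energy above the separated molecules in the gas phase comes to 3.9 kcal/mol at B3LYP-D3(BJ)/def2-SVP, 9.4 kcal/mol at B3LYP/6-31G(d), 7.7 kcal/mol at M06-2X/6-31G(d), 8.5 kcal/mol at ωB97X-D/def2-SVP and 8.7 kcal/mol at ωB97M-V/def2-TZVP.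

Next, each as a shift against the level of the geometry itself. Going from B3LYP-D3(BJ)/def2-SVP to B3LYP/6-31G(d)//B3LYP-D3(BJ)/def2-SVP, in electronic energy in the gas phase, raises the barrier, counted from the separated molecules, by 5.5 kcal/mol. Going from B3LYP-D3(BJ)/def2-SVP to M06-2X/6-31G(d)//B3LYP-D3(BJ)/def2-SVP, in electronic energy in the gas phase, raises the barrier, counted from the separated molecules, by 3.7 kcal/mol. Going from B3LYP-D3(BJ)/def2-SVP to ωB97X-D/def2-SVP//B3LYP-D3(BJ)/def2-SVP, in electronic energy in the gas phase, raises the barrier, counted from the separated molecules, by 4.6 kcal/mol.

Finally the medium, with two continuum models for each of two solvents. For toluene, going from the gas phase to a conductor-like polarizable continuum model of toluene at B3LYP-D3(BJ)/def2-SVP, in electronic energy, raises the barrier, counted from the separated molecules, by 1.3 kcal/mol. With the other toluene model, going from the gas phase to the SMD (solvation model based on density) continuum model of toluene at B3LYP-D3(BJ)/def2-SVP, in electronic energy, raises the barrier, counted from the separated molecules, by 1.6 kcal/mol. For acetonitrile, going from the gas phase to a conductor-like polarizable continuum model of acetonitrile at B3LYP-D3(BJ)/def2-SVP, in electronic energy, raises the barrier, counted from the separated molecules, by 2.5 kcal/mol. With the other acetonitrile model, going from the gas phase to the SMD (solvation model based on density) continuum model of acetonitrile at B3LYP-D3(BJ)/def2-SVP, in electronic energy, raises the barrier, counted from the separated molecules, by 1.7 kcal/mol.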